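The forecaster could see the two drawn molecules, the product, the bonds that change, and the level of theory and medium to be used. It could see no energy, no optimised geometry and no bond order. Here is the reaction as drawn: `FC(F)(F)[C:5]([CH:8]=[CH2:6])=[CH2:7].C/[CH:3]=[CH:4]/C#N>>C[C@@H:3]1[CH2:7][C:5](C(F)(F)F)=[CH:8][CH2:6][C@H:4]1C#N`. For the names, partner A is `[CH2:6]=[CH:8][C:5](=[CH2:7])C(F)(F)F`, which bears C5, C6, C7 and C8, and partner B is `C/[CH:3]=[CH:4]/C#N`, which bears C3 and C4. In partner A the trifluoromethyl group stands on C5, and the four carbons C7, C5, C8 and C6 make up the diene. In partner B the methyl group stands on C3 and the cyano group on C4. Two new bonds close a ring: C6-C4 forms and C7-C3 forms. C3-C4, C5-C7 and C6-C8 drop to single bonds, while C8-C5 rises to a double bond, and that double bond stays in the product ring of six atoms.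

The forecaster reasoned that the trifluoromethyl group would pull electron density out of the diene. It thought that this would give no help in pairing with an alkene that is itself made poor in electrons by the cyano group. The methyl group on C3 was expected to get in the way at one of the new bonds. The forecaster argued that counting from separated molecules would add the cost of tying two free molecules into one. A barrier at the upper end for this family of reactions was therefore expected.

On the lengths, the forecaster reasoned that the cyano group would steady partial negative character on C4, so that C6-C4 should be the longer of the two contacts. The bond to C3 was expected to be electronically the more developed, and the forecaster thought that the methyl group would push it back somewhat. The forecaster judged that both contacts would still be long for single bonds and that the step would release energy, so it expected a transition state on the reactant side.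

Now the calculation, geometry before energy. The reacting atoms form a ring of six atoms at an endo saddle point, and the path has a single stage. The optimised saddle point has C6-C4 at 2.39 Å at the transition state. On that contact, the forecast of 2.40 Å for C6-C4 is 0.01 Å longer than the calculated value and counts as a hit. The other contact stands with C7-C3 at 2.15 Å. The forecast of 2.25 Å for C7-C3 is 0.10 Å longer than the calculated value and counts as a hit. For scale, the finished ring has C6-C4 at 1.54 Å at the product end of the path and C7-C3 at 1.53 Å.

How far have the bonds come at the saddle point? A word on the measure: bond orders are Wiberg bond orders in the IAO basis and charges are IAO charges, at B3LYP-D3(BJ)/def2-SVP. By that measure C6-C4 has covered 29% of the way to its product bond order at the transition state, and C7-C3 has covered 40% of the way to its product bond order. Over both, the two forming bonds have made 35% of their change in bond order on average. Regarding where the saddle point lies on the path, the blind forecast that the transition state would be early holds: the transition state is early.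

What remains is the height of the climb. The convention comes in here: unless something else is named, an energy here is a free energy (harmonic, 1 M) at B3LYP-D3(BJ)/def2-TZVP on geometries from B3LYP-D3(BJ)/def2-SVP in the gas phase, and a barrier is counted from the separated molecules. Splitting the electronic barrier into its parts, the 19.2 kcal/mol of electronic energy to distort partner A, the 11.1 kcal/mol of electronic energy to distort partner B and the electronic interaction energy of -16.1 kcal/mol between them add up to the barrier of 14.2 kcal/mol in electronic energy above the separated molecules at B3LYP-D3(BJ)/def2-SVP in the gas phase. The product side is reached with a -22.7 kcal/mol reaction energy in free energy (harmonic, 1 M) between the separate, relaxed molecules of the two sides at B3LYP-D3(BJ)/def2-TZVP//B3LYP-D3(BJ)/def2-SVP in the gas phase. The computed climb itself is a 30.5 kcal/mol barrier in free energy (harmonic, 1 M) above the separated molecules at B3LYP-D3(BJ)/def2-TZVP//B3LYP-D3(BJ)/def2-SVP in the gas phase. Against this figure, the blind forecast of 34.0 kcal/mol for the barrier in free energy (harmonic, 1 M) above the separated molecules at B3LYP-D3(BJ)/def2-TZVP//B3LYP-D3(BJ)/def2-SVP in the gas phase lies 3.5 kcal/mol over the calculated value. For steps of this kind the more reliable ωB97M-V/def2-TZVP puts the reaction energy about 10 kcal/mol lower than B3LYP-D3(BJ)/def2-TZVP does, which would make it about -33 kcal/mol in free energy for this step. For steps of this kind ωB97M-V/def2-TZVP puts the barrier about 3 kcal/mol higher than B3LYP-D3(BJ)/def2-TZVP does.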